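The first mark goes to what stays the same: every bond and every ring survive the step, and start and end are drawn alike, `[Cl:7][c:8]1[c:1]([c:4](cc(Cl)c1)[Cl:9])-[n:6]1[c:5]2c(c(CC)[n:2]1)S(NC(=[N:3]2)C)(=O)=O`. The moving part is N6-C1, the bond joining a five-membered ring, itself fused to a six-membered sulfonyl ring, to a benzene ring bearing chlorines. The step is a turn around the bond linking two aromatic rings, through the flat form. Of the four atoms beside the axis, N2 is bare, C5 belongs to a fused ring, C4 bears a chlorine and C8 bears a chlorine. Going through the plane brings C5 past C4 and N2 past C8. A neural network potential named OrbMol v2 provided the geometries and energies.

A forecaster reasoned from the drawing that the rings began almost at right angles, which kept both chlorines clear of the flanking atoms, and that a small imbalance between the sides left the twist a little short of a full right angle. Going through the plane, the forecaster judged, drove both chlorines past the five-membered ring at once. Cl7 met N2, whose in-plane lone pair made a mild contact that bending could ease. Cl9 met C5 and above all N3, whose lone pair pointed outward at the chlorine, and this contact was taken to dominate the barrier through crowding and repulsion between electron-rich atoms. The forecaster then softened the estimate: the five-membered ring splayed its outer angles, N3 carried no hydrogen or substituent toward the chlorine, the fused sulfonyl ring pulled N3 slightly away, and bending at N6 and C1 relieved more. Conjugation across the bond was counted as a minor factor. The forecast settled on a substantial barrier, below that of a fully crowded biaryl.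

The calculation follows the path in order. The angle between the two ring planes goes from about 80° in the first minimum to 5° at the saddle point and to about 80° in the second minimum. The forecast of 80° for the twist at the start met the computed value. The dihedral angle C5-N6-C1-C8 measures -179° at the saddle. At the transition state, where C5 meets C4, N3···Cl9 is down to 2.79 Å, and where N2 passes C8, the nearest approach is N2···Cl7 at 2.71 Å. At the saddle point N6-C1 is 1.44 Å; it is 1.41 Å in the first minimum and 1.41 Å in the second minimum. The angle C5-N6-C1 passes from 126° through 136° in the transition structure to 127°. Barriers start from the starting form, in gas-phase electronic energy, if nothing else is said. The path crosses a saddle point 30.7 kcal/mol above the start in electronic energy and carries a barrier of 31.4 kcal/mol in free energy at 298 K, Grimme's treatment of low modes. The path was traced from a single starting conformer. The forecast of 18.0 kcal/mol for the barrier in electronic energy came out 12.7 kcal/mol too low. The potential imitates ωB97M-V in def2-TZVPD. The end lies at 0.1 kcal/mol in electronic energy against the start, which counts as level. In free energy at 298 K the end lies at 0.3 kcal/mol against the start. One ring is symmetric about the axis in the drawing, so a turn in the opposite sense brings equivalent atoms together; it was not computed.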